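Question: which bonds change in the step `C[N+:9]([C-:2](C1CCCC1)[CH:7]=[CH2:6])=[CH2:5]>>C[N:9]1[C:2](C2CCCC2)=[CH:7][CH2:6][CH2:5]1`, and how does this step stand within its class?

As drawn, from left to right, this step is a 1,5-electrocyclisation of a C-vinyl azomethine ylide.

On the reactant side, the nitrogen N9 carries a methyl group and stands between two carbons, C2 and C5. C5 is a methylene end joined to N9 by a double bond, and N9 bears the formal positive charge. C2 bears the formal negative charge and carries a cyclopentyl group and a vinyl group, whose inner carbon is C7 and whose methylene end is C6. The cyclopentyl ring is the one ring in this molecule.

The product is a neutral molecule with a new five-membered ring, made up of N9, C2, C7, C6 and C5. The one new bond is C5-C6, a single bond between the two methylene ends. No bond breaks outright: N9-C5 drops to a single bond, C7-C6 drops to a single bond, and C2-C7 rises to a double bond. In the product, C2 is a ring carbon bearing the cyclopentyl group, and its double bond to C7 lies inside the new ring. C5 and C6 are adjacent ring methylene groups. N9 is a ring nitrogen with three single bonds, to the methyl group, C2 and C5.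

A reaction energy is the difference between the reactant and the product, each at its lowest located minimum; the comparison is of electronic energies in the gas phase; one set of geometries, optimised at B3LYP-D3(BJ)/def2-SVP, serves both levels.

At B3LYP-D3(BJ)/def2-SVP this step's reaction energy is -40.9 kcal/mol; at B3LYP-D3(BJ)/def2-TZVP it is -38.1 kcal/mol; that is a shift of +2.8 kcal/mol.

Among the 124 steps counted for this class, shifts run from +2.3 kcal/mol to +3.9 kcal/mol in eight cases of ten, with a median of +2.9 kcal/mol; among those counted, this step lies inside that span.

For a further step of this class, the class's rule gives its reaction energy at B3LYP-D3(BJ)/def2-TZVP as the one at B3LYP-D3(BJ)/def2-SVP plus 2.9 kcal/mol, with a margin of 1.0 kcal/mol (how far the span above reaches from its median); the margin tells how well the one level can stand in for the other in this class, not how accurate either is.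

Applied to this step, the rule turns -40.9 kcal/mol into -38.0 kcal/mol (plus 2.9 kcal/mol), against -38.1 kcal/mol at B3LYP-D3(BJ)/def2-TZVP; the difference, 0.1 kcal/mol, is inside the margin. This step's reaction energy is better taken from ωB97M-V/def2-TZVP, which on the same geometries gives -48.8 kcal/mol.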